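`C/[C:5](C1OCCO1)=[S+:1]\[O-:8].FC(F)(F)[C:2]#[CH:6]>>C[C@@:5]1(C2OCCO2)[S:1][O:8][C:2](C(F)(F)F)=[CH:6]1`

`CC/[C:5](C)=[S+:1]/[O-:8].FC(F)(F)[C:2]#[CH:6]>>CC[C@@:5]1(C)[S:1][O:8][C:2](C(F)(F)F)=[CH:6]1`

Taken from left to right as drawn, the one reaction is a 1,3-dipolar cycloaddition of a sulfine (a thiocarbonyl oxide) to an alkyne and so is the other.

The 1,3-dioxolan-2-yl member and the ethyl member have the same alkyne on the left-hand side, with a trifluoromethyl group on C2 and a hydrogen on C6. Their sulfines share one reacting unit: C5 is doubly bonded to a positively charged S1, which carries a negatively charged O8, and a methyl group stands on C5. The right-hand side of each reaction is one neutral molecule with a five-membered ring of C5, S1, O8, C2 and C6. This molecule has two new bonds, C5-C6 and O8-C2. C5-S1, double on the left, drops to a single bond. C6-C2, triple on the left, is double on the right. No connection between two atoms is gone, and the formal charges on S1 and O8 have disappeared.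

The one group that is changed is the second substituent on C5. In the 1,3-dioxolan-2-yl member it is a saturated ring of three carbons and two oxygens, joined to C5 through the carbon between the two oxygens. In the ethyl member it is a two-carbon chain, joined through its methylene carbon. On the left-hand side this group sits directly on C5, an atom of the C5-S1 double bond. On the right-hand side it sits on the same atom, now a ring atom bonded to S1 and C6, with O8 and C2 further off.

The structures of reactants and products were optimised once, at B3LYP-D3(BJ)/def2-SVP, and both levels use them; what is compared throughout is the electronic reaction energy in the gas phase; lower means further towards the negative; at 1.0 kcal/mol or less apart, two reaction energies are too close to call; both reaction energies are defined alike: the difference between the separate, relaxed molecules of the two sides, with the left-hand side subtracted.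

The 1,3-dioxolan-2-yl member has a reaction energy of -68.2 kcal/mol at B3LYP-D3(BJ)/def2-SVP, the ethyl member one of -64.6 kcal/mol: a difference of 3.6 kcal/mol, and the 1,3-dioxolan-2-yl member lies lower.

At B3LYP-D3(BJ)/def2-TZVP, -49.3 kcal/mol is computed as the reaction energy of the 1,3-dioxolan-2-yl member, -45.8 kcal/mol as that of the ethyl member: a difference of 3.5 kcal/mol, and the 1,3-dioxolan-2-yl member lies lower.

Subtracting the 1,3-dioxolan-2-yl member's reaction energy from the ethyl member's gives the energy of a formal exchange: the ethyl member's reaction forwards, the 1,3-dioxolan-2-yl member's backwards.

On going from B3LYP-D3(BJ)/def2-SVP to B3LYP-D3(BJ)/def2-TZVP the reaction energy of the 1,3-dioxolan-2-yl member shifts by +18.9 kcal/mol, the one of the ethyl member by +18.8 kcal/mol; with its sign, the difference is +3.6 kcal/mol before and +3.5 kcal/mol after the change, 0.1 kcal/mol apart.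

Within the class (566 counted pairs from 461 reactions), by size, reaction energies shift by 18.9 kcal/mol in the median and differences change by 0.6 kcal/mol; eight in ten differences change by no more than 1.3 kcal/mol; ranking is possible at B3LYP-D3(BJ)/def2-SVP for 435 pairs: at B3LYP-D3(BJ)/def2-TZVP the ranking comes out the same in 389, opposite in none, too close to call in 46; that count includes this pair.

Given a further pair from this class, carry the difference at B3LYP-D3(BJ)/def2-SVP over unchanged; eight times out of ten the difference at B3LYP-D3(BJ)/def2-TZVP lies within 1.3 kcal/mol of that; the ranking is kept in 389 of 435 ranked pairs; for a single reaction energy the median shift is 18.9 kcal/mol, two times the difference's 0.6 kcal/mol or more; what is measured is the change of level, not the error of either level.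

For this pair the rule is off by 0.1 kcal/mol, a miss within the 1.3 kcal/mol that covers eight pairs in ten; and the 1,3-dioxolan-2-yl member keeps the lower reaction energy from B3LYP-D3(BJ)/def2-SVP to B3LYP-D3(BJ)/def2-TZVP.

How often such an estimate holds was counted on some computed cases of the class; for further cases it may hold less often.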